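I start with what is drawn. The dipole is `[CH:9]#[N+:4][O-:1]`: C9 bears one hydrogen, N4 sits in the middle with the positive charge, O1 at the far end with the negative one. The alkyne is `COC(=O)[C:6]#[C:2]C(F)(F)F`: C2 bears the trifluoromethyl group, C6 bears the methyl ester group. I write the product as `COC(=O)[c:6]1[o:1][n:4][cH:9][c:2]1C(F)(F)F`. Two bonds form, C9-C2 and O1-C6. That closes a ring of five atoms.

Now the height of the climb, judged from the structures alone. The forecaster reasoned that an alkyne with an ester and a trifluoromethyl group would be electron-poor. It reasoned that a filled orbital of the dipole would meet an empty orbital of the alkyne. The forecaster mistook C9 for the nucleophilic end, which in a nitrile oxide is the oxygen, and on that premise it thought that the ester on C6 would steady the negative charge building there. In its view, that polarization should make the climb easier than for a plain alkyne. For the energy of reaction, the forecaster reasoned that two pi bonds would turn into two sigma bonds. It also expected a stable heteroaromatic ring to come from a high-energy dipole, so the step should release plenty of energy.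

I fix my convention before any number: unless something else is named, an energy here is an electronic energy at ωB97M-V/def2-TZVP on geometries from B3LYP-D3(BJ)/def2-SVP in the gas phase, and a barrier is counted from the separated molecules. For this saddle point the calculation gives a barrier of 10.8 kcal/mol in electronic energy above the separated molecules at ωB97M-V/def2-TZVP//B3LYP-D3(BJ)/def2-SVP in the gas phase. On the climb, the blind forecast of 12.0 kcal/mol for the barrier in electronic energy above the separated molecules at ωB97M-V/def2-TZVP//B3LYP-D3(BJ)/def2-SVP in the gas phase was 1.2 kcal/mol too high, which counts as a hit. The two sides of the reaction are set apart by a reaction energy of -90.0 kcal/mol in electronic energy between the separate, relaxed molecules of the two sides at ωB97M-V/def2-TZVP//B3LYP-D3(BJ)/def2-SVP in the gas phase. The blind forecast of -72.0 kcal/mol for the reaction energy in electronic energy between the separate, relaxed molecules of the two sides at ωB97M-V/def2-TZVP//B3LYP-D3(BJ)/def2-SVP in the gas phase was 18.0 kcal/mol too high.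

Next question: from where do I count? With the other starting point I find a barrier of 15.3 kcal/mol in electronic energy above the complex of the two partners at ωB97M-V/def2-TZVP//B3LYP-D3(BJ)/def2-SVP in the gas phase.

Then the level of theory. I keep the geometries and change only the level: on the geometries optimised at B3LYP-D3(BJ)/def2-SVP, the saddle point's and those of the minima on both sides, the barrier in electronic energy above the separated molecules in the gas phase comes to 6.4 kcal/mol at B3LYP-D3(BJ)/def2-SVP, 9.0 kcal/mol at B3LYP-D3(BJ)/def2-TZVP, 9.2 kcal/mol at M06-2X/6-31G(d), 12.9 kcal/mol at ωB97X-D/def2-TZVP and 10.8 kcal/mol at ωB97M-V/def2-TZVP. Against the geometry's own level, going from B3LYP-D3(BJ)/def2-SVP to B3LYP-D3(BJ)/def2-TZVP//B3LYP-D3(BJ)/def2-SVP, in electronic energy in the gas phase, raises the barrier, counted from the separated molecules, by 2.5 kcal/mol. With another functional, going from B3LYP-D3(BJ)/def2-SVP to M06-2X/6-31G(d)//B3LYP-D3(BJ)/def2-SVP, in electronic energy in the gas phase, raises the barrier, counted from the separated molecules, by 2.8 kcal/mol. One shift is left to note: going from B3LYP-D3(BJ)/def2-SVP to ωB97X-D/def2-TZVP//B3LYP-D3(BJ)/def2-SVP, in electronic energy in the gas phase, raises the barrier, counted from the separated molecules, by 6.5 kcal/mol.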